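Two bonds have to be made, and you can find them as soon as you set `FC(F)(F)c1cccc([N:5]=[N+:4]=[N-:7])c1` beside `CO[C:2](C)=[CH2:3]`: N5 and N7, the two ends of the chain of three nitrogens, each take on a carbon, C2 or C3. What about bonds that break? As drawn, none goes outright. C2-C3 drops to a single bond, and N5-N4 drops to a single bond.

What sits on each end? N5 carries the benzene ring with the trifluoromethyl group, N4 carries the formal positive charge, and N7 is the terminal nitrogen, with the formal negative charge. On the other molecule, C2 is the substituted carbon, with its methoxy and methyl groups, and C3 is the methylene end.

That gives you a fork, with two ways to pair the ends. One way joins N5 to C3 and N7 to C2: `FC(F)(F)c1cccc([N:5]=[N+:4]=[N-:7])c1.CO[C:2](C)=[CH2:3]>>CO[C@@:2]1(C)[N:7]=[N:4][N:5](c2cccc(C(F)(F)F)c2)[CH2:3]1`. We call that the substituted carbon at terminal nitrogen path. The other way joins N5 to C2 and N7 to C3: `FC(F)(F)c1cccc([N:5]=[N+:4]=[N-:7])c1.CO[C:2](C)=[CH2:3]>>CO[C@:2]1(C)[N:5](c2cccc(C(F)(F)F)c2)[N:4]=[N:7][CH2:3]1`. That is the substituted carbon at substituted nitrogen path. Notice what the labels do for you: the four atoms N5, N7, C2 and C3 appear in both pairings, and only the partners change.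

Check it on the products. In `CO[C@:2]1(C)[CH2:3][N:5](c2cccc(C(F)(F)F)c2)[N:4]=[N:7]1`, C2 is bonded to N7, and C3 is bonded to N5, the nitrogen with the benzene ring. In `CO[C@@:2]1(C)[CH2:3][N:7]=[N:4][N:5]1c1cccc(C(F)(F)F)c1`, C2 is bonded to N5, and C3 is bonded to N7. Each product holds a ring of five atoms: N5, N4, N7, C2 and C3.

Three questions are open. What do the two transition states look like? What barrier does each path have? And what sets the two apart?

Look at the saddle point where N5 meets C3 and N7 meets C2. The reacting atoms form a ring of five atoms there, and the optimised structure has N5-C3 at 2.15 Å and N7-C2 at 2.18 Å at the transition state of the substituted carbon at terminal nitrogen path. How far has each new bond come? For that you need a yardstick: by bond order is meant the Wiberg bond order in the IAO basis, at B3LYP-D3(BJ)/def2-SVP. On that yardstick, N5-C3 has made 34% of its change in bond order at the transition state of the substituted carbon at terminal nitrogen path, and N7-C2 has made 34% of its change in bond order.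

Now take the other pairing, where N5 meets C2 and N7 meets C3. Again the reacting atoms form a ring of five atoms, and the calculation finds N5-C2 at 2.33 Å and N7-C3 at 2.04 Å at the transition state of the substituted carbon at substituted nitrogen path. On the same yardstick, N5-C2 has made 22% of its change in bond order, and N7-C3 has made 44% of its change in bond order.

How high are the two saddle points? What follows is electronic energy at ωB97M-V/def2-TZVP on geometries from B3LYP-D3(BJ)/def2-SVP in the gas phase, with each barrier counted from the separated molecules, wherever nothing else is named. Put the two paths side by side: going from the substituted carbon at substituted nitrogen path to the substituted carbon at terminal nitrogen path raises the barrier in electronic energy above the separated molecules at ωB97M-V/def2-TZVP//B3LYP-D3(BJ)/def2-SVP in the gas phase by 8.0 kcal/mol, from 18.7 kcal/mol to 26.7 kcal/mol. And the verdict? The substituted carbon at substituted nitrogen path is favoured over the substituted carbon at terminal nitrogen path, of the paths computed.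

What sets the two saddle points apart? Go back to the bonds, and look at the pairing that puts C2 on N5. N5-C2 at the transition state of the substituted carbon at substituted nitrogen path, 2.33 Å, is longer than N7-C3, 2.04 Å, and at the transition state of the substituted carbon at substituted nitrogen path, N5-C2 is less advanced than N7-C3. Where on the way to the products do the saddle points stand? The transition state is early in both paths.

Now turn to the two rings at the end of the paths. The reaction energy in electronic energy between the separate, relaxed molecules of the two sides at ωB97M-V/def2-TZVP//B3LYP-D3(BJ)/def2-SVP in the gas phase on the substituted carbon at terminal nitrogen path, -28.6 kcal/mol, is higher than that on the substituted carbon at substituted nitrogen path, -31.0 kcal/mol. One last question: how do the two barriers stand at the level of the geometries? The barrier in electronic energy above the separated molecules at B3LYP-D3(BJ)/def2-SVP in the gas phase on the substituted carbon at substituted nitrogen path, 11.2 kcal/mol, is lower than that on the substituted carbon at terminal nitrogen path, 19.5 kcal/mol.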